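I begin with the groups in the drawing: `CO/[CH:9]=[CH:2]/[CH:5]=[CH2:3].COC(=O)C[CH:8]=[O:7]>>COC(=O)C[C@@H:8]1[CH2:3][CH:5]=[CH:2][C@H:9](OC)[O:7]1`. C9 carries the methoxy group. It stands at one end of the chain C9, C2, C5, C3. The other end, C3, is a bare methylene end. In the second molecule C8 is the aldehyde carbon, double-bonded to O7. A methylene stands next to C8, and that methylene bears the ester group.

Now the bonds. Two bonds must form, C3-C8 and C9-O7. C3-C5 drops to a single bond. C2-C9 drops to a single bond. C8-O7 drops to a single bond. C5-C2 rises to a double bond. The product ring has six atoms: O7, C8, C3, C5, C2 and C9. In the product C9 carries two oxygens. I commit to that picture.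

As drawn, from left to right, this step is a hetero-Diels-Alder reaction of a diene with a heterodienophile.

The transition state is endo, and its reacting atoms form a ring of six atoms.

How high is the pass? From the structures one would expect an electron-rich diene to meet an activated aldehyde. The forecaster reasoned that the strong carbonyl pi bond would have to be given up. It thought the diene would also need to flatten into its reactive conformation. The forecaster argued that charge-transfer character should still lower the barrier against an unactivated pairing.

And the overall energy? The forecaster judged the step clearly downhill, with two pi bonds traded for two sigma bonds. It expected a smaller gain than from an all-carbon pairing, since the lost carbonyl pi bond would be strong and some conjugation of the methoxy group with the diene would go.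

Time for a number. What follows is electronic energy at ωB97M-V/def2-TZVP on geometries from B3LYP-D3(BJ)/def2-SVP in the gas phase, with each barrier counted from the separated molecules, wherever nothing else is named. The saddle point stands at a barrier of 16.0 kcal/mol in electronic energy above the separated molecules at ωB97M-V/def2-TZVP//B3LYP-D3(BJ)/def2-SVP in the gas phase. The blind forecast of 22.0 kcal/mol for the barrier in electronic energy above the separated molecules at ωB97M-V/def2-TZVP//B3LYP-D3(BJ)/def2-SVP in the gas phase turned out 6.0 kcal/mol too high.

I now change the kind of energy, one term at a time. With zero-point energy included, the calculation gives a barrier of 18.1 kcal/mol in electronic energy with zero-point energy above the separated molecules at ωB97M-V/def2-TZVP//B3LYP-D3(BJ)/def2-SVP in the gas phase.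

The next term of activation is the climb with the zero-point energy and the thermal energy of motion added, plus the pressure-volume term. For this step I get a barrier of 17.3 kcal/mol in enthalpy above the separated molecules at ωB97M-V/def2-TZVP//B3LYP-D3(BJ)/def2-SVP in the gas phase.

The harmonic treatment yields a barrier of 31.6 kcal/mol in free energy (harmonic, 1 atm) above the separated molecules at ωB97M-V/def2-TZVP//B3LYP-D3(BJ)/def2-SVP in the gas phase. Treating the low modes separately brings me to a barrier of 32.3 kcal/mol in free energy (low modes after Grimme, 1 atm) above the separated molecules at ωB97M-V/def2-TZVP//B3LYP-D3(BJ)/def2-SVP in the gas phase. The standard state is the remaining setting, and with it I reach a barrier of 30.4 kcal/mol in free energy (low modes after Grimme, 1 M) above the separated molecules at ωB97M-V/def2-TZVP//B3LYP-D3(BJ)/def2-SVP in the gas phase.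

Next I ask where the count starts. The two molecules can meet in a complex, and that complex is a zero of its own. Counted from there, the electronic climb is a barrier of 18.9 kcal/mol in electronic energy above the complex of the two partners at ωB97M-V/def2-TZVP//B3LYP-D3(BJ)/def2-SVP in the gas phase. The same zero, with the free energy I settled on, carries a barrier of 22.3 kcal/mol in free energy (low modes after Grimme, 1 M) above the complex of the two partners at ωB97M-V/def2-TZVP//B3LYP-D3(BJ)/def2-SVP in the gas phase.

Where does the step lead? I reach the ring.

The step has a reaction energy of -24.6 kcal/mol in electronic energy between the minima at the two ends of the path at B3LYP-D3(BJ)/def2-SVP in the gas phase.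

It also has a reaction energy of -28.9 kcal/mol in electronic energy between the minima at the two ends of the path at ωB97M-V/def2-TZVP//B3LYP-D3(BJ)/def2-SVP in the gas phase.

I note a reaction energy of -32.0 kcal/mol in electronic energy between the separate, relaxed molecules of the two sides at ωB97M-V/def2-TZVP//B3LYP-D3(BJ)/def2-SVP in the gas phase.

The blind forecast of -24.0 kcal/mol for the reaction energy in electronic energy between the separate, relaxed molecules of the two sides at ωB97M-V/def2-TZVP//B3LYP-D3(BJ)/def2-SVP in the gas phase turned out 8.0 kcal/mol too high.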